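`O=[N+]([O-])c1cccc(C[C:8]#[CH:2])c1.Cl[B:5](Cl)[Cl:9]`

Which bonds have to be made, and which broken, among C8, C2, B5 and Cl9 in `O=[N+]([O-])c1cccc(C[C:8]#[CH:2])c1.Cl[B:5](Cl)[Cl:9]>>O=[N+]([O-])c1cccc(C/[C:8](=[CH:2]/[Cl:9])[B:5](Cl)Cl)c1`? As drawn, from left to right, this step is a haloboration of an alkyne, boron and the halogen adding to one side over four centres.

What stands on the left side? There are two molecules. One is `[CH:2]#[C:8]Cc1cccc([N+](=O)[O-])c1`, a benzene ring with a nitro group and, in the meta position to it, a methylene group that carries an alkyne. The two alkyne carbons are C8, the inner one, and C2, the terminal one, which bears hydrogen. The other molecule is `Cl[B:5](Cl)[Cl:9]`, boron trichloride: a boron atom, B5, with three chlorine atoms, among them Cl9.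

What stands on the right side? There is one molecule, `O=[N+]([O-])c1cccc(C/[C:8](=[CH:2]/[Cl:9])[B:5](Cl)Cl)c1`, an alkene with a boron atom on C8 and a chlorine atom on C2. That boron atom carries two chlorine atoms.

Which bonds are new, and which are gone? C8-B5 forms, a new bond between the inner alkyne carbon and boron. C2-Cl9 forms as well, a new bond between the terminal alkyne carbon and chlorine. B5-Cl9 breaks, and Cl9 is bonded to carbon on the right side. C8-C2 is drawn as a triple bond on the left and as a double bond on the right.

How are the groups arranged at that double bond? As drawn, B5 and Cl9 stand on one side of C8-C2. The methylene group on C8 stands opposite Cl9, and the hydrogen on C2 stands opposite B5.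

Energies, geometries and harmonic frequencies alike come from B3LYP-D3(BJ)/def2-SVP, gas phase; the class is one in which two molecules become one; for both reaction energies the reactant side's energy is taken off the product side's: a difference between the separate, relaxed molecules of the two sides.

For this step the calculation gives a reaction energy of -21.6 kcal/mol in electronic energy and of -18.8 kcal/mol with zero-point energy: its correction is +2.8 kcal/mol.

Joining two molecules into one turns part of their free motion into vibrations; each vibration holds zero-point energy even at absolute zero, and the product side carries more of that energy: the surplus is the correction.

For the 30,156 computed steps of whatever class in which two molecules become one, the largest with 28 non-hydrogen atoms, the corrections have their median at +4.5 kcal/mol; +3.4 kcal/mol to +5.6 kcal/mol holds four in five; where no class is known, the rule by the count of molecules serves: add 4.5 kcal/mol to the electronic reaction energy and keep a margin of 1.1 kcal/mol. That margin comes from the classes counted, most of them cycloadditions, and holds less often outside them.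

In this one class 87 steps are counted: median correction +2.7 kcal/mol, four fifths of them between +2.4 kcal/mol and +3.0 kcal/mol; this step's own correction lies inside that range.

On a further step of the class the estimate of the reaction energy with zero-point energy is its electronic reaction energy plus 2.7 kcal/mol, with a margin of 0.3 kcal/mol (how far that range reaches from its median: at least four in five of the counted steps stay within that margin); such a margin covers the correction alone and says nothing of how accurate either reaction energy is.

For this step the count of molecules alone leads to -17.1 kcal/mol, the calculation to -18.8 kcal/mol: a gap of 1.7 kcal/mol, outside the count's margin of 1.1 kcal/mol.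

By the class's rule the estimate is -21.6 kcal/mol plus 2.7 kcal/mol, or -18.9 kcal/mol: a gap of 0.1 kcal/mol to the computed -18.8 kcal/mol, inside that rule's margin of 0.3 kcal/mol; of the two the class's rule lands nearer.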